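Note for later, this step as drawn: `FC(F)(F)[C:5](=[O:6])[O:1][C@H:8]1CC[CH2:9]1>>FC(F)(F)[C:5]([OH:6])=[O:1].C1C[CH:9]=[CH:8]1`. Groups at the reacting atoms, straight off the drawing. C5 is the carbonyl carbon of the ester, and besides its two oxygens it carries a trifluoromethyl group; O6 is the carbonyl oxygen and O1 the ester oxygen. O1 links C5 to C8, a ring carbon with one hydrogen. C9 is the ring neighbour of C8, a methylene carbon, and H9 is one of its two hydrogens. C8 and C9 each have one other ring neighbour, an unlabelled methylene, and those two methylenes are joined to each other, so the ring holds four carbons. There is no substituent on C9 beyond its hydrogens, and none on the two unlabelled carbons. The reactant is the cyclobutyl ester of trifluoroacetic acid.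

The step drawn here, read from left to right, is an ester pyrolysis (syn elimination of an acid from a carboxylic or carbonic ester).

On the right stand two molecules: trifluoroacetic acid, with the former H9 on O6, and cyclobutene, the same four-carbon ring with a double bond between C8 and C9. The two reacting ring carbons are neighbours, and the hydrogen that moves sits on the carbon next to the one holding the ester oxygen.

Tracking the labels: H9 moves from C9 to O6, so H9-C9 breaks and H9-O6 forms. C8-O1 breaks as well, and that cut separates the acid from the ring. So two bonds break and one forms. Three others only change order. C9-C8 rises to a double bond, O1-C5 rises to a double bond, and C5-O6 drops to a single bond.

Worth keeping straight: the two oxygens swap roles. O6, the carbonyl oxygen of the ester, ends up as the hydroxyl oxygen of the acid, and O1, the ester oxygen, ends up as its carbonyl oxygen. The trifluoromethyl group stays on C5 and none of its bonds is on the list of changes. The ring keeps all its carbons.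

At the saddle point the reacting atoms form a ring of six atoms. Walking round it: C9, H9, O6, C5, O1, C8, and back to C9. What I want for this step: how high is the saddle point, and how far have H9-O6, H9-C9 and C8-O1 come there?

At B3LYP-D3(BJ)/def2-SVP in the gas phase: electronic energies, counted from the minimum at the reactant end of the path; a bond's progress is the share made of its change in Wiberg bond order between the path's two ends. The barrier comes to 45.8 kcal/mol, the reaction energy to +16.8 kcal/mol. The saddle point in numbers: H9-O6 1.35 Å (bond order 0.33), H9-C9 1.28 Å (bond order 0.50) and C8-O1 2.14 Å (bond order 0.26). At the saddle point the three forming and breaking bonds have come 54% of their way on the mean; its class, 217 steps computed alike, has a median of 53%, with eight of ten from 50% to 55%: this step lies at the upper edge of that span, within a point of its end. Cut in two at their median reaction energy, +8.8 kcal/mol, these steps stand so: the less uphill half has its saddle points at a median of 52%, the other half at 53%: within a point of each other: in this class the two halves do not part; this step is of the more uphill half. Its class beside two others computed alike, in the order of their median reaction energies; each gives that median and the median of how far the bonds have come at the saddle points: 186 steps of the kind a hydride shift from boron to carbon in the Lewis adduct of a borane and a carbonyl compound: -37.5 kcal/mol, 10%; 150 steps of the kind a propargyl Claisen-type [3,3]-sigmatropic rearrangement to an allene: -23.1 kcal/mol, 39%; this step's own class, 217 steps: +8.8 kcal/mol, 53%. Eight of ten or more of the steps of this step's class keep within 3 points of its median; allow for as much on a next step of the class.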